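`COC(=O)C[N+:3](=[CH2:6])[O-:4].C[Se][CH:7]=[CH2:8]`

Five atoms, N3, C6, C8, C7 and O4, make up the ring of the reacting atoms at the saddle point of this step: `COC(=O)C[N+:3](=[CH2:6])[O-:4].C[Se][CH:7]=[CH2:8]>>COC(=O)C[N:3]1[CH2:6][CH2:8][C@H:7]([Se]C)[O:4]1`.

What can be read off the drawn structures? N3 carries the chain with the ester group and is bonded to both C6 and O4. C7 bears the methylseleno group, and C8 is the methylene end of the alkene. Two bonds form, C6-C8 and O4-C7. C6-N3 drops to a single bond, and C8-C7 drops to a single bond. The drawn product is a five-membered ring in which N3 and O4 remain bonded.

The step drawn here, read from left to right, is a 1,3-dipolar cycloaddition of a nitrone to an alkene.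

What shape does the saddle point have, and where was it found? The transition state is exo, with methylseleno as the reference group. The saddle point and the minima on both sides were optimised at B3LYP-D3(BJ)/def2-SVP, and every other level named below is a single point on those geometries.

Several questions stay open. How high is the barrier at each level? What reaction energy does each level give? How far does each barrier stand from the value at the geometry's own level?

Take the barrier. What follows is electronic energy at B3LYP-D3(BJ)/def2-SVP in the gas phase, with each barrier counted from the separated molecules, wherever nothing else is named. The geometry's own level gives a barrier of 3.2 kcal/mol in electronic energy above the separated molecules at B3LYP-D3(BJ)/def2-SVP in the gas phase. The series of single points opens with a barrier of 10.8 kcal/mol in electronic energy above the separated molecules at B3LYP/6-31G(d)//B3LYP-D3(BJ)/def2-SVP in the gas phase. The next entry is a barrier of 12.0 kcal/mol in electronic energy above the separated molecules at B3LYP/def2-SVP//B3LYP-D3(BJ)/def2-SVP in the gas phase. With the dispersion term in place, the series continues with a barrier of 2.0 kcal/mol in electronic energy above the separated molecules at B3LYP-D3(BJ)/6-31G(d)//B3LYP-D3(BJ)/def2-SVP in the gas phase. A different functional and basis set give a barrier of 10.4 kcal/mol in electronic energy above the separated molecules at M06-2X/def2-TZVP//B3LYP-D3(BJ)/def2-SVP in the gas phase. The series closes with a barrier of 6.8 kcal/mol in electronic energy above the separated molecules at ωB97X-D/def2-SVP//B3LYP-D3(BJ)/def2-SVP in the gas phase.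

What about the two ends of the step? The geometry's own level gives a reaction energy of -36.0 kcal/mol in electronic energy between the separate, relaxed molecules of the two sides at B3LYP-D3(BJ)/def2-SVP in the gas phase. In the order used for the barriers, the single points begin with a reaction energy of -32.2 kcal/mol in electronic energy between the separate, relaxed molecules of the two sides at B3LYP/6-31G(d)//B3LYP-D3(BJ)/def2-SVP in the gas phase. Next stands a reaction energy of -29.4 kcal/mol in electronic energy between the separate, relaxed molecules of the two sides at B3LYP/def2-SVP//B3LYP-D3(BJ)/def2-SVP in the gas phase. The dispersion term then appears again in a reaction energy of -38.8 kcal/mol in electronic energy between the separate, relaxed molecules of the two sides at B3LYP-D3(BJ)/6-31G(d)//B3LYP-D3(BJ)/def2-SVP in the gas phase. The calculation continues with a reaction energy of -36.8 kcal/mol in electronic energy between the separate, relaxed molecules of the two sides at M06-2X/def2-TZVP//B3LYP-D3(BJ)/def2-SVP in the gas phase. The series closes with a reaction energy of -41.3 kcal/mol in electronic energy between the separate, relaxed molecules of the two sides at ωB97X-D/def2-SVP//B3LYP-D3(BJ)/def2-SVP in the gas phase.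

How far does each barrier stand from the geometry's own level? Taking the levels in the same order, with B3LYP-D3(BJ)/def2-SVP as the reference, B3LYP/6-31G(d)//B3LYP-D3(BJ)/def2-SVP gives a barrier, counted from the separated molecules, that is 7.6 kcal/mol higher, in electronic energy in the gas phase. Next, with B3LYP-D3(BJ)/def2-SVP as the reference, B3LYP-D3(BJ)/6-31G(d)//B3LYP-D3(BJ)/def2-SVP gives a barrier, counted from the separated molecules, that is 1.2 kcal/mol lower, in electronic energy in the gas phase. Then, with B3LYP-D3(BJ)/def2-SVP as the reference, M06-2X/def2-TZVP//B3LYP-D3(BJ)/def2-SVP gives a barrier, counted from the separated molecules, that is 7.2 kcal/mol higher, in electronic energy in the gas phase. The series closes here: with B3LYP-D3(BJ)/def2-SVP as the reference, ωB97X-D/def2-SVP//B3LYP-D3(BJ)/def2-SVP gives a barrier, counted from the separated molecules, that is 3.6 kcal/mol higher, in electronic energy in the gas phase.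

And what does the dispersion term do to this barrier? At B3LYP-D3(BJ)/def2-SVP, in electronic energy, the D3(BJ) dispersion term lowers the barrier, counted from the separated molecules, by 8.8 kcal/mol.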